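Groups on the reacting atoms first, as drawn. In `Fc1cccc([C:5]#[N+:8][O-:2])c1`, a nitrile oxide, C5 carries a phenyl ring, and that ring has a fluorine meta to C5. C5 is triple-bonded to N8, and N8 is bonded to O2. N8 has a formal plus charge and O2 a formal minus charge. O2 is terminal and carries no group.

The partner is `C[C:4]1=[CH:6]C1`, a cyclopropene with one methyl group. Its three-membered ring holds the double bond and one methylene carbon. Of the two alkene carbons, C4 carries the methyl group and C6 carries one hydrogen. The methylene carbon is bonded to both C4 and C6.

The whole change: `Fc1cccc([C:5]#[N+:8][O-:2])c1.C[C:4]1=[CH:6]C1>>C[C@@:4]12C[C@@H:6]1[O:2][N:8]=[C:5]2c1cccc(F)c1`.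

C5-C4 forms between the aryl-bearing carbon and the methyl-bearing alkene carbon, and O2-C6 forms between the terminal oxygen and the alkene carbon with the hydrogen. C5-N8 drops to a double bond and C4-C6 drops to a single bond. O2 stays on N8, with a single bond drawn on both sides. At the transition state, the reacting atoms form a ring of five atoms: C5, N8, O2, C6 and C4.

The product is `C[C@@:4]12C[C@@H:6]1[O:2][N:8]=[C:5]2c1cccc(F)c1`. It is bicyclic: a five-membered ring fused to a three-membered ring. The ring with the oxygen runs O2, N8, C5, C4, C6, and it shares C4-C6 with the cyclopropane. The formal charges are gone from the drawing. The fluorophenyl group stays on C5, the ring carbon double-bonded to N8, with the fluorine still meta. The methyl group stays on C4, which now has four carbon neighbours: the methyl carbon, the methylene carbon, C5 and C6. C6 keeps its hydrogen and the methylene carbon and now carries O2.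

For this reaction's class there is a card, counted over 54 reactions that we computed ourselves; as drawn, each is a 1,3-dipolar cycloaddition of a nitrile oxide to an alkene, and each has a path that joins its two ends; all of them pair a nitrile oxide with a cyclopropene. Energies are electronic energies at ωB97M-V/def2-TZVP//B3LYP-D3(BJ)/def2-SVP in the gas phase; a barrier counts from the separated molecules. Eight of ten barriers of the card lie between 8.6 kcal/mol and 12.7 kcal/mol; the median is 9.7 kcal/mol. Tried on its own members, each left out in turn, the median of the others misses the calculated barrier by 1.4 kcal/mol on the mean; 70% of these estimates lie within two kcal/mol. For this reaction the estimate, the median of the other members, is 9.7 kcal/mol. Computed for this reaction itself, the barrier is 11.8 kcal/mol. Against the card's middle eight tenths this barrier lies inside the span. The estimate is 2.1 kcal/mol too low; this miss is larger than the card's mean error, 1.4 kcal/mol. At the saddle point, for C5-C4 the card's middle eight tenths run from 2.26 Å to 2.31 Å, the card's estimate is 2.28 Å, the calculated length 2.30 Å; for O2-C6 the card's middle eight tenths run from 2.35 Å to 2.52 Å, the card's estimate is 2.43 Å, the calculated length 2.36 Å. As judged by how far its bonds have changed, the saddle point is early.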